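`C[Si](C)(C)[N:5]=[N+:8]=[N-:2].C[C:6]#[C:4]Br`

The ring in which the bonds change has five atoms: N5, N8 and N2 from one molecule, C4 and C6 from the other. Reading a result like this, I start by drawing those five atoms and writing down what is attached to each of them.

One molecule is trimethylsilyl azide, `C[Si](C)(C)[N:5]=[N+:8]=[N-:2]`: a silicon carrying three methyl groups, joined to a chain of three nitrogens. N5 is the nitrogen bonded to silicon, N8 is the middle nitrogen with the formal positive charge, and N2 is the end nitrogen with the formal negative charge. The other molecule is `C[C:6]#[C:4]Br`, an alkyne with a bromine on one end of the triple bond and a methyl group on the other. C4 carries the bromine and C6 carries the methyl group, and neither alkyne carbon has a hydrogen.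

Two new bonds close the ring: N5-C6 forms between the nitrogen bearing silicon and the carbon bearing the methyl group, and N2-C4 forms between the end nitrogen and the carbon bearing the bromine. As drawn, nothing breaks. The nitrogen chain, N5-N8 and N8-N2, ends up inside the ring, and so does C6-C4, drawn as a triple bond in the alkyne.

The product is `C[Si](C)(C)[n:5]1[n:8][n:2][c:4](Br)[c:6]1C`, a triazole: a five-membered ring with three nitrogens in a row and two carbons. Every group stays on the atom it started from. The trimethylsilyl group is on N5, the methyl group is on C6, right beside it, and the bromine is on C4, the neighbour of N2. N8 and N2 carry no group at all. The silicon and the methyl group therefore stand on neighbouring ring atoms, with the bromine on the next ring atom along.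

A card of this reaction's class is counted over 56 reactions that we have computed ourselves, each with a path that joins its two ends; each is, as drawn, a 1,3-dipolar cycloaddition of an azide to an alkyne; all of them pair an azide with an internal alkyne or ethyne. The level is ωB97M-V/def2-TZVP//B3LYP-D3(BJ)/def2-SVP in the gas phase, the energies are electronic, and a barrier counts from the separated molecules. Eight of ten barriers of the card lie between 15.1 kcal/mol and 21.6 kcal/mol; the median is 20.0 kcal/mol. With each member left out in turn, the median of the others misses its barrier by 2.0 kcal/mol on the mean and comes within two kcal/mol for 75% of them. The card's estimate for this reaction, made without it, comes to 19.9 kcal/mol. The calculation gives a barrier of 24.4 kcal/mol. This barrier lies over the upper end of the span in which eight of ten of the card's barriers lie. The estimate came out 4.5 kcal/mol too low, a miss larger than the card's mean error of 2.0 kcal/mol. At the saddle point, N5-C6 measures 2.15 Å to 2.30 Å in eight of ten of the card's reactions, 2.23 Å by the card's estimate and 2.21 Å in the calculation; N2-C4 measures 2.12 Å to 2.25 Å in eight of ten of the card's reactions, 2.16 Å by the card's estimate and 2.16 Å in the calculation. As judged by how far its bonds have changed, the saddle point is early.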